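An ethyl group and a methoxy-substituted phenyl ring sit on the five-membered ring of `CC[n:1]1[n:8][c:3](-c2cccc(OC)c2)[o:6][c:7]1=O`. The ethyl group stands on N1; the phenyl ring, with its methoxy group in the meta position, stands on C3. The ring runs from N1 through N8, C3, O6 and C7 and closes back on N1. C7 is a carbonyl carbon: it carries an exocyclic oxygen and has N1 and O6 as its ring neighbours. N8 carries no substituent and stands between N1 and C3. O6 links C3 to C7. No hydrogen sits on any atom of the ring. Two ring bonds break in this step: C3-O6 breaks at the ring oxygen, and N1-C7 breaks at the nitrogen bearing the ethyl group. The ring opens, and C7 leaves with O6 and the exocyclic oxygen as carbon dioxide, `O=[C:7]=[O:6]`, in which C7 bears two double bonds to oxygen, one of them to O6. The other product is the open chain `CC[N-:1][N+:8]#[C:3]c1cccc(OC)c1`: C3 and N8 are now joined by a triple bond, N8 carries a formal positive charge, and N1 carries a formal negative charge. This reaction's class has a card (a summary in numbers, counted over reactions of one class), which rests on 47 reactions of our own computing; each is, as drawn, a loss of carbon dioxide from a 1,3,4-oxadiazol-2(3H)-one to a nitrile imine; they all start from a 3-methyl-1,3,4-oxadiazol-2-one with an aryl or hetaryl group at position 5, a 3-ethyl-1,3,4-oxadiazol-2-one with an aryl or hetaryl group at position 5, or a 5-methyl-1,3,4-oxadiazol-2-one with an aryl or hetaryl group on nitrogen 3. Measured from the minimum at the reactant end of the path, every barrier here is an electronic energy at ωB97M-V/def2-TZVP//B3LYP-D3(BJ)/def2-SVP in the gas phase. With 60.2 kcal/mol as their median, eight of ten of the card's barriers fall between 58.5 kcal/mol and 62.3 kcal/mol. With each member left out in turn, the median of the others misses its barrier by 1.3 kcal/mol on the mean and comes within two kcal/mol for 79% of them. Made without this reaction, the estimate is 60.2 kcal/mol. Computed, this reaction's barrier comes to 60.1 kcal/mol. Against the card's middle eight tenths this barrier lies inside the span. At 0.1 kcal/mol too high, the estimate's miss is smaller than the card's mean error of 1.3 kcal/mol. At the saddle point, in eight of ten of the card's reactions C3-O6 measures between 2.28 Å and 2.48 Å; the card's estimate is 2.46 Å, the calculated length 2.48 Å; in eight of ten of the card's reactions N1-C7 measures between 1.66 Å and 1.77 Å; the card's estimate is 1.68 Å, the calculated length 1.66 Å.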